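`O=C(C(F)(F)F)[C@:1]1(C(F)(F)F)[CH2:4][C:3](=O)[O:9]1`

On C1 of the beta-lactone `O=C(C(F)(F)F)[C@:1]1(C(F)(F)F)[CH2:4][C:3](=O)[O:9]1` sit a trifluoromethyl group and a trifluoroacetyl group, and the carbonyl carbon of the trifluoroacetyl group is bonded directly to C1. C1 carries no hydrogen, and with O9, C4 and these two groups it is a stereocentre as drawn. Next to it stands C4, a methylene carbon with two hydrogens and no other substituent. C3 is the carbonyl carbon of the lactone and holds the exocyclic oxygen. O9 is the ring oxygen, bonded to C3 and to C1.

What does the whole step look like as drawn? With its labels, it reads `O=C(C(F)(F)F)[C@:1]1(C(F)(F)F)[CH2:4][C:3](=O)[O:9]1>>O=[C:3]=[CH2:4].O=C(C(F)(F)F)[C:1](C(F)(F)F)=[O:9]`.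

As drawn, from left to right, this step is a [2+2] cycloreversion of a beta-lactone to a ketene and a carbonyl compound.

Which atoms make up the ring of the reactant? Four atoms do: going round, C1, C4, C3 and O9.

Which of the ring bonds are lost? Two bonds break: C4-C1 breaks, and O9-C3 breaks. These two lie opposite each other in the ring and share no atom. Every ring atom therefore loses one of its ring bonds.

What becomes of the two ring bonds that remain? C4-C3 rises to a double bond, and C1-O9 rises to a double bond. No bond forms between atoms that were unbonded in the reactant.

What are the two fragments? One is the ketene `[CH2:4]=[C:3]=O`. In it, C3 has double bonds on both sides, one to C4 and one to the oxygen it already held, and C4 keeps its two hydrogens. The other is the carbonyl compound `O=C([C:1](=[O:9])C(F)(F)F)C(F)(F)F`. In it, C1 is a carbonyl carbon double-bonded to O9, and it no longer is a stereocentre. The trifluoromethyl group and the trifluoroacetyl group both stay on C1, so two carbonyl groups stand next to each other there.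

How are the atoms shared out? Of the six carbon atoms of the reactant, two leave in the ketene and four remain in the carbonyl compound. Of the three oxygen atoms, one goes with the ketene and two with the carbonyl compound. All six fluorine atoms stay in the carbonyl compound, and no hydrogen moves from one atom to another.

At B3LYP-D3(BJ)/def2-SVP in the gas phase: electronic energies, counted from the minimum at the reactant end of the path; a bond's progress is the share made of its change in Wiberg bond order between the path's two ends. The barrier comes to 52.6 kcal/mol, the reaction energy to +29.7 kcal/mol. The saddle point has C4-C1 at 1.84 Å (bond order 0.56) and O9-C3 at 2.28 Å (bond order 0.16).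

At the saddle point the two breaking bonds have come 64% of their way on the mean; its class, 143 steps computed alike, has a median of 62%, with eight of ten from 55% to 68%: this step lies inside that span. Halved at the median of their reaction energies, +25.4 kcal/mol, these steps show a median of 57% at the saddle points of the less uphill half and of 65% in the other half: in this class the bonds have come less far at the saddle points of the less uphill steps; this step is of the more uphill half. From class to class: of the 87 classes computed alike, the third whose median reaction energies are the most downhill (-107.9 kcal/mol to -31.5 kcal/mol) has its classes' saddle points at a median of 27%, the middle third 39%, the third at the uphill end (-9.5 kcal/mol to +39.7 kcal/mol) 51%; this step's class, at +25.4 kcal/mol, is of the last third; for related steps textbooks know this direction, the more downhill the earlier the saddle point, as the Hammond postulate. A next step of this step's class has 7 points to allow for around the class's median: eight of ten or more of its steps keep within that; less far the less uphill that next step is.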